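The reaction `[CH3:9][OH:7].C/[N:5]=[CH:2]/C1CC1>>[CH2:9]=[O:7].C[NH:5][CH2:2]C1CC1` places a hydroxyl group on a carbon that carries three hydrogens, and a methyl group on the nitrogen of a carbon-nitrogen double bond whose carbon bears a cyclopropyl group. As drawn, from left to right, this step is an uncatalysed transfer of two hydrogens from an alcohol to an imine. The alcohol is methanol, `[CH3:9][OH:7]`. Its carbon C9 bears three hydrogens, one of them H9, and its fourth bond goes to O7, which carries H7 as its one hydrogen. The imine, `C/[N:5]=[CH:2]/C1CC1`, joins C2 and N5 by a double bond. N5 bears a methyl group and carries no hydrogen. C2 bears one hydrogen and the cyclopropyl group, a three-membered carbon ring attached through one of its ring carbons. All the species on both sides are neutral as drawn.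

Each of the two heavy atoms of the alcohol gives up one hydrogen, and each atom of the imine double bond takes one up. The hydrogen on carbon goes to carbon, and the hydrogen on oxygen goes to nitrogen. Thus H9-C9 breaks and H9-C2 forms, while O7-H7 breaks and H7-N5 forms. In the same step, C9-O7 rises to a double bond and C2-N5 drops to a single bond. The bonds of the three-membered ring and of the methyl group on N5 stay as drawn on both sides. Two molecules enter and two leave: formaldehyde, `[CH2:9]=[O:7]`, and the secondary amine `C[NH:5][CH2:2]C1CC1`, in which N5 now bears the former H7 and C2 is a methylene group that links N5 to the ring. B3LYP-D3(BJ)/def2-SVP, gas phase, for energies, geometries and harmonic frequencies alike; in this class two molecules meet at the saddle point, and both barriers count from the separated molecules. Vibrations keep half a quantum each even at absolute zero: the zero-point energy; its change on the way to the saddle point goes into the barrier. This reaction's barrier: 21.0 kcal/mol in electronic energy, 19.8 kcal/mol with zero-point energy; the correction is -1.2 kcal/mol. Over 76 counted reactions of the class: a median of -1.3 kcal/mol, -2.0 kcal/mol to -0.7 kcal/mol for four in five. A margin of 0.7 kcal/mol around the electronic barrier less 1.3 kcal/mol took in at least four in five of these reactions: keep it for a further reaction. What the median correction gives here, 19.7 kcal/mol, misses the computed 19.8 kcal/mol by 0.1 kcal/mol: inside the margin. With the geometries unchanged, a better level, ωB97M-V/def2-TZVP, gives this step an electronic barrier of 31.2 kcal/mol.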